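I start with what is drawn. One partner is `Clc1ccc([CH:6]=[N+:2]=[N-:4])cc1`. C6 carries one hydrogen and the chlorophenyl ring, and it is double-bonded to N2. N2 bears the formal positive charge. N4 is the terminal nitrogen and bears the formal negative charge. So the reacting chain of this partner is C6, N2, N4.

The second partner is `C[C:3]1=[CH:5]C1`. It is a three-membered carbon ring with one double bond, C3-C5. C3 carries the methyl group. C5 carries a hydrogen. The remaining ring atom is a methylene carbon, and it takes no part in the bond changes.

Now the product, `C[C@:3]12C[C@H:5]1[N:4]=[N:2][C@@H:6]2c1ccc(Cl)cc1`. I read the connections. C6 is now joined to C3, and N4 is now joined to C5. Two bonds form: C6-C3 and N4-C5. Inside the first partner, C6-N2 drops to a single bond. In the small ring, C3-C5 drops to a single bond. N2 and N4 are drawn with a double bond in the product, and the formal charges are gone. The product has two fused rings that share C3 and C5. The methyl group ends up on a ring-fusion carbon, next to the carbon that holds the chlorophenyl ring.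

At the saddle point the reacting atoms C6, N2, N4, C5 and C3 form a ring of five atoms.

My questions are these. How many stages does the path have? Where on it does the transition state lie? How far has each new bond come there? How high is the climb?

Conventions come before any number. For bonding, the charges are IAO charges and the bond orders are of Wiberg's kind, in the IAO basis. For energies, energies are given in electronic energy at B3LYP-D3(BJ)/def2-SVP in the gas phase, unless something else is named, and a barrier is counted from the complex of the two partners.

I take the shape of the path as the opening question, and in the calculation the path has a single stage.

Next I locate the top, and the transition state lies at 31% of the stretch of the path in which the bonds change. By another yardstick, judged by how far the bond changes have come, the transition state is early.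

At that place I look at the two gaps that have to close, one at the methyl-bearing carbon and one at the hydrogen-bearing carbon. There, 31% into the stretch of the path in which the bonds change, the electronic energy at B3LYP-D3(BJ)/def2-SVP in the gas phase stands at 14.4 kcal/mol above the complex of the two partners; C6-C3 is 2.34 Å long (bond order 0.26), N4-C5 is 2.30 Å long (0.26).

Has one of the new bonds come further than its partner at the top? The computed bond orders say that C6-C3 and N4-C5 are about equally far along at the transition state.

Now the height. The path's own level yields a barrier in electronic energy above the complex of the two partners at B3LYP-D3(BJ)/def2-SVP in the gas phase that comes to 14.4 kcal/mol. A single-point energy on the same geometries gives a barrier in electronic energy above the complex of the two partners at ωB97M-V/def2-TZVP//B3LYP-D3(BJ)/def2-SVP in the gas phase that comes to 16.7 kcal/mol.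

What remains is the product end. I look again at the same two contacts, and at where the energy stands once the bicycle is closed. Close to the end, 99% into the stretch of the path in which the bonds change, the electronic energy at B3LYP-D3(BJ)/def2-SVP in the gas phase stands at 38.5 kcal/mol below the complex of the two partners; C6-C3 is 1.61 Å long (bond order 0.93), N4-C5 is 1.58 Å long (0.95).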